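`F[C@@H:6]1[CH:9]=[CH:3][O:1]1`

Which bonds have to be made and broken, among O1, C3, C9 and C6, in `F[C@@H:6]1[CH:9]=[CH:3][O:1]1>>F/[CH:6]=[CH:9]/[CH:3]=[O:1]`? As drawn, from left to right, this step is a four-electron ring opening of a 2H-oxete. Look at the left-hand side with me. You have a ring of four atoms, running O1, C3, C9, C6 and back to O1. The oxygen O1 carries nothing beyond its two ring bonds, O1-C3 and O1-C6. C3 and C9 share the one double bond of the ring, and each of them bears one hydrogen. And what sits at C6? Fluorine and one hydrogen, alongside the ring bonds to O1 and C9. That makes four different neighbours on C6, and the drawing gives this stereocentre a defined configuration. Now count the changes with me. How many bonds break? One: O1-C6 breaks, and the ring opens. How many bonds form between atoms that were not bonded on the left? None. The remaining changes are changes of bond order along the chain of atoms that stay connected. O1-C3 rises to a double bond. C9-C6 rises to a double bond. C3-C9 drops to a single bond. What do you have on the right, then? An open-chain aldehyde: C3 now bears a carbonyl oxygen, and the new C6-C9 double bond is drawn trans, with the fluorine on C6 and the aldehyde carbon C3 on opposite sides. The stereocentre at C6 is gone.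

Gas phase, electronic energies, barriers from the reactant at its lowest located minimum; the geometries come from B3LYP-D3(BJ)/def2-SVP. Between B3LYP-D3(BJ)/def2-SVP and ωB97M-V/def2-TZVP this step's barrier moves by +3.0 kcal/mol: from 18.5 kcal/mol to 21.5 kcal/mol. That move has a median of +3.3 kcal/mol in its class (206 steps computed alike) and runs from +2.5 kcal/mol to +4.7 kcal/mol in eight of ten: this step lies inside that span. In eight of ten or more of these steps the class's median, added to the barrier at B3LYP-D3(BJ)/def2-SVP, gave the barrier at ωB97M-V/def2-TZVP to within 1.4 kcal/mol: on a next step of the class computed alike allow for that much. For this step too the sum came within the allowance: 21.8 kcal/mol, 0.3 kcal/mol from its barrier at ωB97M-V/def2-TZVP.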